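`CC(C)O/[C:2]([CH:9]=[CH2:11])=[CH:10]/[CH:7]=[CH:5]\[CH3:6]>>CC(C)O[C:2](=[CH:9]/[CH3:11])/[CH:10]=[CH:7]\[CH:5]=[CH2:6]`

`CC(C)(C)O/[C:2]([CH:9]=[CH2:11])=[CH:10]/[CH:7]=[CH:5]\[CH3:6]>>CC(C)(C)O[C:2](=[CH:9]/[CH3:11])/[CH:10]=[CH:7]\[CH:5]=[CH2:6]`

Each of the two reactions drawn here, read from left to right, is a [1,7]-sigmatropic hydrogen shift.

What stays the same in the isopropoxy member and the tert-butoxy member is the carbon skeleton and the set of bonds that change. Each reactant is an open chain of seven carbons, running C11, C9, C2, C10, C7, C5, C6, with double bonds at C9-C11, C10-C2 and C5-C7, a methylene group at the C11 end and a methyl group at the C6 end. In both reactions the H6-C11 bond forms and the H6-C6 bond breaks, in the same step. Along the chain, C6-C5 rises to a double bond, C5-C7 drops to a single bond, C7-C10 rises to a double bond, C10-C2 drops to a single bond, C2-C9 rises to a double bond and C9-C11 drops to a single bond. The one group that differs stands on the oxygen attached to C2: an isopropyl group in the isopropoxy member, a tert-butyl group in the tert-butoxy member. C2 carries neither of the two bonds to H6; C9 alone separates it from C11, whereas C10, C7 and C5 separate it from C6. Each product has double bonds at C2-C9, C7-C10 and C6-C5, a methyl group at the C11 end and a methylene group at the C6 end.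

Both members' barriers are counted from the reactant at its lowest located minimum; both media use one set of geometries, optimised in the gas phase; no lower barrier is named where the two lie within 1.0 kcal/mol; electronic energy and the level B3LYP-D3(BJ)/def2-SVP apply to every barrier here.

In the gas phase the barrier is 24.5 kcal/mol for the isopropoxy member and 22.9 kcal/mol for the tert-butoxy member; between the two lies a gap of 1.6 kcal/mol, the tert-butoxy member being the lower.

For the isopropoxy member the barrier in a conductor-like polarizable continuum model of toluene is 24.8 kcal/mol, for the tert-butoxy member it is 23.2 kcal/mol; the tert-butoxy member's is the lower by 1.6 kcal/mol.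

Set against the gas phase, the conductor-like model of toluene moves the isopropoxy member's barrier by +0.3 kcal/mol and the tert-butoxy member's by +0.3 kcal/mol; the gap, the tert-butoxy member's barrier less the isopropoxy member's, stays at -1.6 kcal/mol: unchanged to the tenth.

Across 164 counted pairs of 66 reactions in this class, a single barrier moves by a median of 0.3 kcal/mol, the gap of a pair by a median of 0.1 kcal/mol, signs left aside; eight of ten gaps stay within 0.3 kcal/mol; 102 of the pairs have a gap that is called in the gas phase: in the conductor-like model of toluene the order is kept in 98 of these, turned round in none and too close to call in 4; the count takes in this pair too.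

As for a further pair of this class, what the gap is in the gas phase serves as the estimate in the conductor-like model of toluene, and eight of ten stay within 0.3 kcal/mol of that; the barriers themselves move at least twice as far: 0.3 kcal/mol in the median against 0.1 kcal/mol; these numbers leave aside how near the continuum model comes to the truth.

With 0.0 kcal/mol, the move of this pair's gap lies within the allowance of 0.3 kcal/mol; the tert-butoxy member has the lower barrier in the gas phase and in the conductor-like model of toluene alike: the order holds.

How often such an estimate holds was counted on some computed cases of the class; for further cases it may hold less often.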